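The diene `[CH2:3]=[CH:1]/[CH:9]=[CH:8]/C` carries a methyl group on C8, while its other end, C3, is an unsubstituted methylene carbon. In the alkene `O=C/[CH:2]=[CH:7]/C(F)(F)F` the aldehyde group sits on C2 and the trifluoromethyl group on C7. Two bonds form, C3-C2 and C8-C7. With them a six-membered carbocycle closes, `C[C@H:8]1[CH:9]=[CH:1][CH2:3][C@@H:2](C=O)[C@@H:7]1C(F)(F)F`. In the same step C3-C1, C9-C8 and C2-C7 each drop to a single bond, and C1-C9 rises to a double bond.

The forecaster reasoned that the aldehyde group pulls the empty orbital of the alkene down strongly and that the trifluoromethyl group pulls it down further. The methyl group was expected to push the filled orbital of the diene up somewhat, so the gap between the two should be small. A fairly low climb for a thermal, uncatalysed cycloaddition would result, although the forecaster thought that the trifluoromethyl group next to the methyl group should add some cost. For the reaction energy the forecaster argued that two pi bonds would be exchanged for two sigma bonds in an unstrained ring. It reasoned that the neighbouring substituents of the product should take a small part of that release back.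

One convention comes ahead of the energies: what follows is electronic energy at ωB97M-V/def2-TZVP on geometries from B3LYP-D3(BJ)/def2-SVP in the gas phase wherever nothing else is named, with each barrier counted from the separated molecules. For the saddle point, a ring of six reacting atoms in the endo shape with the aldehyde's carbonyl group s-cis to the C2-C7 double bond, the calculation gives a barrier in electronic energy above the separated molecules at ωB97M-V/def2-TZVP//B3LYP-D3(BJ)/def2-SVP in the gas phase that comes to 15.1 kcal/mol. The blind forecast of 18.0 kcal/mol for the barrier in electronic energy above the separated molecules at ωB97M-V/def2-TZVP//B3LYP-D3(BJ)/def2-SVP in the gas phase came out 2.9 kcal/mol too high. As for the energy of the whole step, the blind forecast of -38.0 kcal/mol for the reaction energy in electronic energy between the separate, relaxed molecules of the two sides at ωB97M-V/def2-TZVP//B3LYP-D3(BJ)/def2-SVP in the gas phase came out 8.6 kcal/mol too high.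

The starting point of the count is the next thing to vary. The two partners can meet in a complex on the way to the saddle point, and from that zero the same saddle point shows a barrier in electronic energy above the complex of the two partners at ωB97M-V/def2-TZVP//B3LYP-D3(BJ)/def2-SVP in the gas phase that comes to 16.8 kcal/mol. At the level of the geometries themselves, counted from the complex of the two partners the barrier in electronic energy at B3LYP-D3(BJ)/def2-SVP in the gas phase is 4.8 kcal/mol higher than counted from the separated molecules. The depth of the complex is no sharp number here: in a double-zeta basis close partners borrow each other's basis functions, and that lowers both the complex and the transition state by a few kcal/mol against the separated molecules.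

The level of theory comes next: with the saddle point and the minima on both sides kept as optimised at B3LYP-D3(BJ)/def2-SVP, the barrier in electronic energy above the separated molecules in the gas phase comes to 7.2 kcal/mol at B3LYP-D3(BJ)/def2-SVP, 19.0 kcal/mol at B3LYP/6-31G(d), 7.0 kcal/mol at B3LYP-D3(BJ)/6-31G(d), 10.7 kcal/mol at PBE0-D3(BJ)/def2-TZVP and 15.1 kcal/mol at ωB97M-V/def2-TZVP. Set against the geometry's own level, going from B3LYP-D3(BJ)/def2-SVP to B3LYP/6-31G(d)//B3LYP-D3(BJ)/def2-SVP, in electronic energy in the gas phase, raises the barrier, counted from the separated molecules, by 11.8 kcal/mol. With the same small basis and the correction term kept, going from B3LYP-D3(BJ)/def2-SVP to B3LYP-D3(BJ)/6-31G(d)//B3LYP-D3(BJ)/def2-SVP, in electronic energy in the gas phase, moves the barrier, counted from the separated molecules, by 0.2 kcal/mol, which counts as about the same. For the other hybrid, going from B3LYP-D3(BJ)/def2-SVP to PBE0-D3(BJ)/def2-TZVP//B3LYP-D3(BJ)/def2-SVP, in electronic energy in the gas phase, raises the barrier, counted from the separated molecules, by 3.5 kcal/mol.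

The medium is taken up at the end. For toluene, going from the gas phase to a conductor-like polarizable continuum model of toluene at B3LYP-D3(BJ)/def2-SVP, in electronic energy, moves the barrier, counted from the separated molecules, by 0.6 kcal/mol, which counts as about the same, and going from the gas phase to the SMD (solvation model based on density) continuum model of toluene at B3LYP-D3(BJ)/def2-SVP, in electronic energy, raises the barrier, counted from the separated molecules, by 1.2 kcal/mol. For acetonitrile, going from the gas phase to a conductor-like polarizable continuum model of acetonitrile at B3LYP-D3(BJ)/def2-SVP, in electronic energy, raises the barrier, counted from the separated molecules, by 1.2 kcal/mol, and going from the gas phase to the SMD (solvation model based on density) continuum model of acetonitrile at B3LYP-D3(BJ)/def2-SVP, in electronic energy, raises the barrier, counted from the separated molecules, by 1.5 kcal/mol.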